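`C[N+:2]([B-:1](F)(F)[CH2:8][C:6](c1cccc(Cl)c1)=[CH2:9])=[CH2:3]>>C[N:2]([B:1](F)F)[CH2:3][CH2:9][C:6](c1cccc(Cl)c1)=[CH2:8]`

`C[N+:2]([B-:1](F)(F)[CH2:8][C:6](c1ccco1)=[CH2:9])=[CH2:3]>>C[N:2]([B:1](F)F)[CH2:3][CH2:9][C:6](c1ccco1)=[CH2:8]`

Taken from left to right as drawn, each of the two reactions is a transfer of the allyl group from boron to the imine carbon within the adduct of an allylborane with an imine, over a ring of six, giving an aminoborane.

What stays the same in both reactions is the working part of the molecule. On the left-hand side, in the 3-chlorophenyl member and the 2-furyl member alike, N2 carries a methyl group and a formal plus charge, is bonded to B1 and is double-bonded to the methylene carbon C3. B1 carries two fluorines and a formal minus charge, and its fourth bond runs to the methylene carbon C8. C8 is joined to C6, which is double-bonded to the terminal methylene carbon C9. The right-hand side is a neutral molecule with three bonds at B1, and a chain that runs from N2 through C3 and C9 to C6.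

The new bond is C9-C3, and C8-B1 breaks. N2-C3 drops to a single bond, C9-C6 drops to a single bond, and C6-C8 rises to a double bond, which leaves C8 as the terminal methylene carbon.

The one group that is changed stands on C6 on both sides, and C6 is an atom whose bonds change. It sits next to C8 and C9. In the 3-chlorophenyl member it is a benzene ring joined to C6, with the chlorine on the ring carbon two bonds along from the point of attachment. In the 2-furyl member it is a five-membered ring joined to C6 through the carbon next to the ring oxygen.

Lower means further towards the negative; at 1.0 kcal/mol or less apart, two reaction energies are too close to call; both reaction energies are defined alike: the difference between the reactant and the product, each at its lowest located minimum, with the left-hand side subtracted; in the solvent model no structure is relaxed again: reactants and products stand as optimised in the gas phase; what is compared throughout is the electronic reaction energy at B3LYP-D3(BJ)/def2-SVP.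

Taken in the gas phase, the reaction energy is -24.3 kcal/mol in the 3-chlorophenyl member's case and -23.4 kcal/mol in the 2-furyl member's; the two differ by 0.9 kcal/mol: too close to call.

For the reaction energy in a conductor-like polarizable continuum model of acetonitrile the calculation returns -19.0 kcal/mol for the 3-chlorophenyl member and -17.5 kcal/mol for the 2-furyl member; the two differ by 1.5 kcal/mol, with the 3-chlorophenyl member the lower.

Subtracting the 3-chlorophenyl member's reaction energy from the 2-furyl member's gives the energy of a formal exchange: the 2-furyl member's reaction forwards, the 3-chlorophenyl member's backwards.

On going from the gas phase to the conductor-like model of acetonitrile the reaction energy of the 3-chlorophenyl member shifts by +5.3 kcal/mol, the one of the 2-furyl member by +5.9 kcal/mol; the difference reads +0.9 kcal/mol in the gas phase and +1.5 kcal/mol in the conductor-like model of acetonitrile and so changes by 0.6 kcal/mol.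

The count for this class covers 182 pairs built from 134 reactions: 0.6 kcal/mol is the median size of a difference's change, 5.5 kcal/mol that of a reaction energy's shift; in eight pairs out of ten the change is 1.2 kcal/mol or less; 102 pairs can be ranked in the gas phase, and in the conductor-like model of acetonitrile the ranking is unchanged in 86, reversed in none and lost, as too close, in 16; this pair is one of the pairs counted for the class.

In the case of one more pair from this class, estimate the difference in the conductor-like model of acetonitrile by the one in the gas phase; eight times out of ten the two lie within 1.2 kcal/mol; the ranking is kept in 86 of 102 ranked pairs; a difference changes by 0.6 kcal/mol in the median, a reaction energy on its own shifts by 5.5 kcal/mol: at least twice as much; whether the continuum model is right in itself, these counts do not say.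

Held against that rule, this pair's difference changes by 0.6 kcal/mol, within the rule's 1.2 kcal/mol; and a ranking is possible in the conductor-like model of acetonitrile (the 3-chlorophenyl member lower) but not in the gas phase.

How often such an estimate holds was counted on some computed cases of the class; for further cases it may hold less often.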